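What stands on the reacting atoms has to be read from the drawing before anything else is claimed: `CO/[CH:3]=[CH:8]/COC/[CH:7]=[CH:6]/[CH:1]=[CH:9]/F>>CO[C@@H:3]1[C@H:8]2COC[C@@H:7]2[CH:6]=[CH:1][C@@H:9]1F`. C3 carries a methoxy group and is double-bonded to C8. C9 carries a fluorine and closes the chain C7, C6, C1, C9, which holds two double bonds. A tether of a methylene, an ether oxygen and a methylene links C8 to C7. As drawn, from left to right, this step is an intramolecular Diels-Alder reaction. As drawn, C7-C8 and C9-C3 form, C6-C1 gains double-bond character, and C3-C8, C7-C6 and C1-C9 drop from double to single bonds. The product holds a six-membered carbon ring fused to a five-membered ring that contains the ether oxygen.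

How high should the climb be? The forecaster reasoned that the methoxy group on C3 and the fluorine on C9 would give the pairing a mild inverse-demand character that would help bonding at C9-C3. It thought that the oxygen in the tether would make the chain flexible and would ease bringing C7 near C8. And what should the step release? The forecaster reasoned that turning two pi bonds into two sigma bonds would release much energy. It expected the fused rings and the lost conjugation of the methoxy group to give some of that back.

A number means little until its terms are fixed. Unless something else is named, an energy here is an electronic energy at ωB97M-V/def2-TZVP on geometries from B3LYP-D3(BJ)/def2-SVP in the gas phase and a barrier is counted from the reactant at its lowest located minimum. The saddle point in question has a trans ring fusion. In the calculation the climb comes out as a 34.3 kcal/mol barrier at ωB97M-V/def2-TZVP//B3LYP-D3(BJ)/def2-SVP in the gas phase, in electronic energy, above the reactant at its lowest located minimum. The blind forecast of 25.0 kcal/mol for the barrier in electronic energy above the reactant at its lowest located minimum at ωB97M-V/def2-TZVP//B3LYP-D3(BJ)/def2-SVP in the gas phase lies 9.3 kcal/mol under the calculated value.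

Is a bare electronic energy the right thing to quote? With zero-point energy the answer is a 34.7 kcal/mol barrier at ωB97M-V/def2-TZVP//B3LYP-D3(BJ)/def2-SVP in the gas phase, in electronic energy with zero-point energy, above the reactant at its lowest located minimum. In enthalpy the calculation has a 33.4 kcal/mol barrier at ωB97M-V/def2-TZVP//B3LYP-D3(BJ)/def2-SVP in the gas phase, in enthalpy, above the reactant at its lowest located minimum. A free energy asks for two further choices, the treatment of low modes and the standard state. With harmonic modes the free energy comes to a 38.0 kcal/mol barrier at ωB97M-V/def2-TZVP//B3LYP-D3(BJ)/def2-SVP in the gas phase, in free energy (harmonic, 1 atm), above the reactant at its lowest located minimum. Treating the low modes after Grimme brings a 36.8 kcal/mol barrier at ωB97M-V/def2-TZVP//B3LYP-D3(BJ)/def2-SVP in the gas phase, in free energy (low modes after Grimme, 1 atm), above the reactant at its lowest located minimum. The standard state of a free energy fixes the reference pressure or concentration at which each species is counted, and for dissolved species that reference is a molar concentration. On the molar footing the harmonic free energy stands at a 38.0 kcal/mol barrier at ωB97M-V/def2-TZVP//B3LYP-D3(BJ)/def2-SVP in the gas phase, in free energy (harmonic, 1 M), above the reactant at its lowest located minimum. The Grimme treatment on that footing brings a 36.8 kcal/mol barrier at ωB97M-V/def2-TZVP//B3LYP-D3(BJ)/def2-SVP in the gas phase, in free energy (low modes after Grimme, 1 M), above the reactant at its lowest located minimum.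

From where is all this counted? Every barrier so far shares one zero. The minimum at the reactant end of the path offers a second zero, with a 30.0 kcal/mol barrier at ωB97M-V/def2-TZVP//B3LYP-D3(BJ)/def2-SVP in the gas phase, in electronic energy, above the minimum at the reactant end of the path.

Where does the step lead? The path ends in a -34.5 kcal/mol reaction energy at ωB97M-V/def2-TZVP//B3LYP-D3(BJ)/def2-SVP in the gas phase, in electronic energy, between the minima at the two ends of the path. The same two ends also show a -29.3 kcal/mol reaction energy at B3LYP-D3(BJ)/def2-SVP in the gas phase, in electronic energy, between the minima at the two ends of the path. The other count is a -32.0 kcal/mol reaction energy at ωB97M-V/def2-TZVP//B3LYP-D3(BJ)/def2-SVP in the gas phase, in electronic energy, between the reactant and the product, each at its lowest located minimum. The blind forecast of -36.0 kcal/mol for the reaction energy in electronic energy between the reactant and the product, each at its lowest located minimum at ωB97M-V/def2-TZVP//B3LYP-D3(BJ)/def2-SVP in the gas phase lies 4.0 kcal/mol under the calculated value.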